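`F[C:3]([CH:9]=[CH2:8])=[CH2:1].CO/[CH:7]=[CH:2]/C#N>>CO[C@H:7]1[CH2:1][C:3](F)=[CH:9][CH2:8][C@@H:2]1C#N`

`C[C:3]([CH:9]=[CH2:8])=[CH2:1].CO/[CH:7]=[CH:2]/C#N>>CO[C@H:7]1[CH2:1][C:3](C)=[CH:9][CH2:8][C@@H:2]1C#N`

As drawn, from left to right, either reaction is a Diels-Alder reaction.

Both reactions share one dienophile, `CO/[CH:7]=[CH:2]/C#N`, an alkene with a methoxy group on C7 and a cyano group on C2, the two groups trans across the C2-C7 double bond. Both dienes also share a skeleton: a chain of four carbons running C1, C3, C9, C8, with double bonds at C3-C1 and C8-C9 and a single bond at C9-C3. In each reaction two new carbon-carbon bonds form, C8-C2 and C1-C7, and no bond breaks. C2-C7, C3-C1 and C8-C9 each drop to a single bond, while C9-C3 rises to a double bond. The one group that differs stands on C3: the fluoro member carries a fluorine atom there, in the diene `[CH2:8]=[CH:9][C:3](=[CH2:1])F`, and the methyl member carries a methyl group, in the diene `[CH2:8]=[CH:9][C:3](=[CH2:1])C`. C3 is an inner carbon of the diene and takes part in neither new bond; it is bonded directly to C1, an end of the new bond C1-C7. Each product is a cyclohexene with the ring C7, C1, C3, C9, C8, C2. Its ring double bond C3-C9 bears the varied group on C3, and the methoxy group on C7 and the cyano group on C2 stand on two adjacent stereocentres.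

No lower barrier is named where the two lie within 1.0 kcal/mol; every barrier below is an electronic energy in the gas phase; either member's barrier starts from the separated molecules; each structure is the one optimised at B3LYP-D3(BJ)/def2-SVP, whatever the level of its energy. Each member's transition state is the endo one; the exo paths are not compared here.

At B3LYP-D3(BJ)/def2-SVP one finds a barrier of 20.1 kcal/mol for the fluoro member and of 21.3 kcal/mol for the methyl member; between the two lies a gap of 1.2 kcal/mol, the fluoro member being the lower.

The fluoro member's barrier stands at 25.8 kcal/mol and the methyl member's at 27.5 kcal/mol at ωB97M-V/def2-TZVP: the two lie 1.7 kcal/mol apart, and the fluoro member has the lower barrier.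

Between B3LYP-D3(BJ)/def2-SVP and ωB97M-V/def2-TZVP the two barriers move by +5.7 kcal/mol (the fluoro member) and +6.2 kcal/mol (the methyl member); the methyl member's barrier less the fluoro member's makes a gap of +1.2 kcal/mol before the change and of +1.7 kcal/mol after, a move of 0.5 kcal/mol.

Over 3,504 counted pairs, made of 3,747 reactions of this class, the sizes of the moves have these medians: 6.8 kcal/mol for a barrier, 0.4 kcal/mol for a gap; for eight of ten gaps the move is 0.8 kcal/mol or less; counted over the 2,050 pairs whose gap is called at B3LYP-D3(BJ)/def2-SVP: the same order at ωB97M-V/def2-TZVP in 1,708, the other order in 3, too close to call in 339; the count holds this pair too.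

With a further pair of the class in view, take the gap at B3LYP-D3(BJ)/def2-SVP as the estimate of the gap at ωB97M-V/def2-TZVP, usually to within 0.8 kcal/mol; a single barrier is another matter: its median move, 6.8 kcal/mol, is at least twice the gap's, 0.4 kcal/mol; these numbers are on the change of level alone, not on how true either level is.

Worked on this pair: a move of 0.5 kcal/mol, within the 0.8 kcal/mol that eight of ten keep; and the order stands: the lower barrier is the fluoro member's at B3LYP-D3(BJ)/def2-SVP and at ωB97M-V/def2-TZVP.

How often such an estimate holds was counted on some computed cases of the class; for further cases it may hold less often.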